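What exactly changes, atom by atom, when this ring opens?

Read the groups off the drawing, `CO[C:1]1=[C:6](OC)[C@@H:3](OC(C)=O)[C:8]1=O>>CO[C:1](/[C:6](OC)=[CH:3]/OC(C)=O)=[C:8]=O`: C1 and C6 each bear a methoxy group, C3 bears one hydrogen and an acetoxy group, and C8, the carbonyl carbon, stands between C1 and C3. The step drawn here, read from left to right, is an electrocyclic ring opening of a cyclobutenone to a vinylketene.

The molecule on the left, `CO[C:1]1=[C:6](OC)[C@@H:3](OC(C)=O)[C:8]1=O`, is a four-membered carbon ring with one double bond in the ring and a ketone carbonyl on it. The molecule on the right, `CO[C:1](=[C:8]=O)/[C:6](=[CH:3]/OC(C)=O)OC`, has no ring: its four former ring carbons form an open chain running C8, C1, C6, C3. One bond breaks, C8-C3, and no new pair of atoms is joined. C8-C1 rises to a double bond. C8 is now a ketene carbon, doubly bonded to C1 on one side and to its oxygen on the other. C6-C3 rises to a double bond. C1-C6 drops to a single bond. C3 is drawn as a stereocentre on the left; on the right it is a doubly bonded carbon with its acetoxy group drawn trans to C1 across C6-C3.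

All energies are electronic energies in the gas phase; each reaction energy is taken between the minima at the two ends of the path; the geometries come from B3LYP-D3(BJ)/def2-SVP and stay the same at both levels. For this step the calculation gives a reaction energy of 18.0 kcal/mol at M06-2X/def2-TZVP and of 20.1 kcal/mol at ωB97M-V/def2-TZVP, a shift of +2.1 kcal/mol. Within the class, over 127 counted steps, the same change of level shifts the reaction energy by +2.6 kcal/mol in the median, by +2.1 kcal/mol to +3.4 kcal/mol in eight of ten; this step, one of those counted, lies at the lower end of that span. Given a further step of the class, the reaction energy at ωB97M-V/def2-TZVP is estimated as the one at M06-2X/def2-TZVP plus 2.6 kcal/mol, allowing 0.8 kcal/mol (how far the span above reaches from its median); what the margin covers is the shift's spread among the counted steps, not the error of either level. For this step the rule yields 18.0 kcal/mol plus 2.6 kcal/mol, that is 20.6 kcal/mol; the calculation at ωB97M-V/def2-TZVP has 20.1 kcal/mol; 0.5 kcal/mol apart, inside the margin.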